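What can be read off before any energy is known? The reaction as drawn is `COC(=O)C[S:4]CC(=O)OC.C[C:7](=[O:5])[O:3][OH:6]>>COC(=O)C[S:4](CC(=O)OC)=[O:6].C[C:7]([OH:5])=[O:3]`. Sulfur S4 sits between two methylene carbons, and each of these carries an ester group. On the other partner, O6 bears H6 and is joined to O3. O3 in turn stands on C7, which also holds O5 and a methyl group. Comparing the two sides, S4-O6 and H6-O5 form, while O6-H6 and O6-O3 break.

As drawn, from left to right, this step is an oxidation of a sulfide or thiophene at sulfur by a peracid. The barrier is computed for the neutral sulfide and the neutral peracid in the gas phase, so it gives no rate, and this step alone does not show how a sulfide compares with its sulfoxide.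

So what has to be known is how high the climb is and what the ester groups do to it. The forecaster reasoned that the two ester groups pull electron density from S4 through the methylene carbons. It reasoned that this weaker nucleophile should face a barrier a little above that of a plain dialkyl sulfide. The forecaster argued that trading the weak oxygen-oxygen bond for a strong sulfur-oxygen bond should make the step strongly exothermic. It expected the ester groups to weaken the new bond slightly, and that would leave the step somewhat short of the most favourable case.

From where is a barrier counted, and in which energy? The setting, unless another is named: electronic energy, ωB97M-V/def2-TZVP//B3LYP-D3(BJ)/def2-SVP, the gas phase, with a barrier measured from the separated molecules. On those terms the calculation finds a 16.7 kcal/mol barrier above the separated molecules, in electronic energy at ωB97M-V/def2-TZVP//B3LYP-D3(BJ)/def2-SVP in the gas phase. The blind forecast of 16.0 kcal/mol for the barrier in electronic energy above the separated molecules at ωB97M-V/def2-TZVP//B3LYP-D3(BJ)/def2-SVP in the gas phase turned out 0.7 kcal/mol too low, which counts as a hit.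

But is a bare electronic energy the right quantity to quote? Zero-point energy comes in next, with a 16.6 kcal/mol barrier above the separated molecules, in electronic energy with zero-point energy at ωB97M-V/def2-TZVP//B3LYP-D3(BJ)/def2-SVP in the gas phase. Enthalpy follows, with a 16.5 kcal/mol barrier above the separated molecules, in enthalpy at ωB97M-V/def2-TZVP//B3LYP-D3(BJ)/def2-SVP in the gas phase. Free energy is the next question, and here the saddle point stands at a 29.8 kcal/mol barrier above the separated molecules, in free energy (harmonic, 1 atm) at ωB97M-V/def2-TZVP//B3LYP-D3(BJ)/def2-SVP in the gas phase.

Can the softest vibrations be trusted as harmonic oscillators? The treatment of low modes after Grimme gives each vibration an entropy between that of a harmonic oscillator and that of a free rotor, closer to the rotor the softer the vibration, while zero-point energy and enthalpy stay harmonic. That treatment yields a 30.0 kcal/mol barrier above the separated molecules, in free energy (low modes after Grimme, 1 atm) at ωB97M-V/def2-TZVP//B3LYP-D3(BJ)/def2-SVP in the gas phase.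

The standard state remains to be checked. The harmonic count then gives a 27.9 kcal/mol barrier above the separated molecules, in free energy (harmonic, 1 M) at ωB97M-V/def2-TZVP//B3LYP-D3(BJ)/def2-SVP in the gas phase. The count with treated low modes gives a 28.1 kcal/mol barrier above the separated molecules, in free energy (low modes after Grimme, 1 M) at ωB97M-V/def2-TZVP//B3LYP-D3(BJ)/def2-SVP in the gas phase.

Is the separated pair the right zero at all? The two partners can first form a complex. Counted from that complex, the climb comes out as a 22.9 kcal/mol barrier above the complex of the two partners, in electronic energy at ωB97M-V/def2-TZVP//B3LYP-D3(BJ)/def2-SVP in the gas phase. From the same complex, the free-energy count gives a 22.6 kcal/mol barrier above the complex of the two partners, in free energy (low modes after Grimme, 1 M) at ωB97M-V/def2-TZVP//B3LYP-D3(BJ)/def2-SVP in the gas phase.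

Where does the step lead? The calculation has a reaction energy of -42.9 kcal/mol between the separate, relaxed molecules of the two sides, in electronic energy at ωB97M-V/def2-TZVP//B3LYP-D3(BJ)/def2-SVP in the gas phase. The blind forecast of -58.0 kcal/mol for the reaction energy in electronic energy between the separate, relaxed molecules of the two sides at ωB97M-V/def2-TZVP//B3LYP-D3(BJ)/def2-SVP in the gas phase turned out 15.1 kcal/mol too low. The path has a reaction energy of -48.8 kcal/mol between the minima at the two ends of the path, in electronic energy at ωB97M-V/def2-TZVP//B3LYP-D3(BJ)/def2-SVP in the gas phase. The geometry level has a reaction energy of -38.5 kcal/mol between the minima at the two ends of the path, in electronic energy at B3LYP-D3(BJ)/def2-SVP in the gas phase.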